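Bonds to make, reading from `CC(C)(C)[N:1]=[N+:2]=[N-:7]` and `CO/[CH:4]=[CH:8]/C`: N1 and N7, the two end nitrogens of the azide, each need a new bond to a carbon of the alkene, C4 or C8. Nothing is drawn as breaking outright. The double bond C4-C8 drops to a single bond, and N1-N2 drops to a single bond too. Who carries what: N1 has the tert-butyl group, N7 has no substituent, C4 has the methoxy group, C8 has the methyl group.

There are two ways to pair the ends. Pairing one, methoxy-bearing carbon at terminal nitrogen: `CC(C)(C)[N:1]=[N+:2]=[N-:7].CO/[CH:4]=[CH:8]/C>>CO[C@@H:4]1[N:7]=[N:2][N:1](C(C)(C)C)[C@H:8]1C`. Here N1-C8 and N7-C4 form, giving `CO[C@@H]1N=NN(C(C)(C)C)[C@H]1C`. Pairing two, methoxy-bearing carbon at substituted nitrogen: `CC(C)(C)[N:1]=[N+:2]=[N-:7].CO/[CH:4]=[CH:8]/C>>CO[C@@H:4]1[N:1](C(C)(C)C)[N:2]=[N:7][C@H:8]1C`. Here N1-C4 and N7-C8 form, giving `CO[C@H:4]1[C@H:8](C)[N:7]=[N:2][N:1]1C(C)(C)C`. Either way the product is a five-membered ring of three nitrogens and two carbons, and the tert-butyl group stays on its nitrogen. The swap moves the methoxy-bearing carbon from a neighbour of N7 to a neighbour of N1.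

Open points, with one convention noted down: by bond order is meant the Wiberg bond order in the IAO basis, by charge the IAO charge, at B3LYP-D3(BJ)/def2-SVP. At each transition state, are the two forming bonds equally far along? Where does the charge differ between the two? How high is each barrier, and what gap lies between them? Do the ring products differ in energy as well?

Now up to the saddle points. At both, the reacting atoms form a ring of five atoms, and the transition state is early in both paths. Set side by side, the two paths are about the same in the mean share of their change in bond order that the two forming bonds have made and the charge on N7, all at the transition state. Next, each path on its own.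

Take N1 with C8 and N7 with C4: here at the transition state of the methoxy-bearing carbon at terminal nitrogen path, N7-C4 and N1-C8 are about equally far along. This transition state has 0.05 e on C4 at the transition state of the methoxy-bearing carbon at terminal nitrogen path and -0.12 e on C8. The other pairing puts the methoxy-bearing carbon on the substituted nitrogen, and its transition state has 0.11 e on C4 at the transition state of the methoxy-bearing carbon at substituted nitrogen path and -0.18 e on C8.

Time for the heights. Unless something else is named, an energy here is an electronic energy at ωB97M-V/def2-TZVP on geometries from B3LYP-D3(BJ)/def2-SVP in the gas phase and a barrier is counted from the separated molecules. Both paths start from the same two molecules, `CC(C)(C)N=[N+]=[N-]` and `C/C=C/OC`. In the calculation, going from the methoxy-bearing carbon at terminal nitrogen path to the methoxy-bearing carbon at substituted nitrogen path lowers the barrier in electronic energy above the separated molecules at ωB97M-V/def2-TZVP//B3LYP-D3(BJ)/def2-SVP in the gas phase by 2.3 kcal/mol, from 22.9 kcal/mol to 20.6 kcal/mol. On those two barriers, the methoxy-bearing carbon at substituted nitrogen path is favoured over the methoxy-bearing carbon at terminal nitrogen path, of the paths computed.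

What separates the two transition states? One thing to ask is how evenly the two forming bonds share the change on each path. The computed structures have it that the synchronicity at the transition state of the methoxy-bearing carbon at substituted nitrogen path, 0.81, is smaller than that at the transition state of the methoxy-bearing carbon at terminal nitrogen path, 0.99. The other thing to ask about is the nitrogen carrying the tert-butyl group. At N1, the charge on N1 at the transition state of the methoxy-bearing carbon at substituted nitrogen path, -0.26 e, is more negative than that at the transition state of the methoxy-bearing carbon at terminal nitrogen path, -0.22 e.

Then the ring products themselves: the reaction energy in electronic energy between the separate, relaxed molecules of the two sides at ωB97M-V/def2-TZVP//B3LYP-D3(BJ)/def2-SVP in the gas phase on the methoxy-bearing carbon at substituted nitrogen path, -31.6 kcal/mol, is lower than that on the methoxy-bearing carbon at terminal nitrogen path, -29.2 kcal/mol.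

Last question for these notes: how far does the gap hang on the method used? The calculation also has that the barrier in electronic energy above the separated molecules at B3LYP-D3(BJ)/def2-SVP in the gas phase on the methoxy-bearing carbon at substituted nitrogen path, 14.0 kcal/mol, is lower than that on the methoxy-bearing carbon at terminal nitrogen path, 17.1 kcal/mol.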